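In `COC(=O)[C:5]#[N+:7][N-:8]C.C=[C:3]=[CH2:1]>>C=[C:3]1[N:8](C)[N:7]=[C:5](C(=O)OC)[CH2:1]1` the bonds to be made are C5-C1 and N8-C3, and the multiple bonds to be cut back are C5-N7 and C1-C3. As drawn, from left to right, this step is a 1,3-dipolar cycloaddition of a nitrile imine to an alkene. The first molecule is an open chain built on C5, N7 and N8. C5 carries the methyl ester group and is triple-bonded to N7, which has the formal plus charge. N8 carries a methyl group and the formal minus charge, and it is singly bonded to N7. The partner is allene, three carbons in a row joined by two double bonds. C1 is a methylene end, C3 is the middle carbon, and the third carbon is the other methylene end, which has no label. Of the two double bonds, C1-C3 is the one that reacts. C5-C1 forms, joining the ester-bearing carbon to the methylene end. N8-C3 forms, joining the methyl-bearing nitrogen to the middle carbon of allene. C5-N7 drops to a double bond, and C1-C3 drops to a single bond. The N8-N7 bond is drawn single on both sides. At the saddle point the reacting atoms form a ring of five atoms. What is new in the product is a five-membered ring with both formal charges gone, and C3 in that ring bears a double bond to the third carbon of allene, which lies outside the ring. Both barriers are electronic energies in the gas phase, counted from the separated molecules, on geometries from B3LYP-D3(BJ)/def2-SVP. This step's barrier reads 11.6 kcal/mol at M06-2X/def2-TZVP and 9.9 kcal/mol at ωB97M-V/def2-TZVP, a move by -1.7 kcal/mol. For that change the class's median is -1.2 kcal/mol over 175 steps computed alike; eight of ten lie between -1.7 kcal/mol and -0.7 kcal/mol; this step lies at the lower edge of that span. Add the class's median to a barrier at M06-2X/def2-TZVP: in eight of ten or more of these steps the sum lay within 0.5 kcal/mol of the barrier at ωB97M-V/def2-TZVP; on a next step of the class allow for as much. This step's own sum, 10.4 kcal/mol, misses its barrier at ωB97M-V/def2-TZVP by 0.5 kcal/mol: within the allowance; taken as it is, the barrier at M06-2X/def2-TZVP misses that at ωB97M-V/def2-TZVP by 1.7 kcal/mol; this step is itself among the 175 steps counted.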